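Notes for later, so I can rebuild this one from the drawing. In `[CH2-:6][N+:1]#[C:8]c1ccccc1`, C8 carries the phenyl ring, N1 stands in the middle with the formal positive charge, and C6 is a methylene end with the formal negative charge. C8 is bonded to N1 and N1 to C6, so these three atoms make one chain. In `C[C:2]#[C:4]CC#N`, C2 and C4 are the two alkyne carbons: C2 carries a methyl group, and C4 carries a methylene that bears the cyano group. The two alkyne ends differ in what they carry, and so do the two chain ends. The reaction as drawn is `c1ccc([C:8]#[N+:1][CH2-:6])cc1.C[C:2]#[C:4]CC#N>>C[C:2]1=[C:4](CC#N)[CH2:6][N:1]=[C:8]1c1ccccc1`. As drawn, from left to right, this step is a 1,3-dipolar cycloaddition of a nitrile ylide to an alkyne.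

Two bonds form, C8-C2 and C6-C4. As drawn, the methyl-bearing C2 ends up joined to the phenyl-bearing C8, and C4 with its cyano-bearing arm ends up joined to the methylene C6. Going round the new ring as drawn, the atoms are C2, C4, C6, N1 and C8. The product holds a five-membered ring with one nitrogen in it. C2-C4 and C8-N1 are each drawn triple on the left and double on the right. C6-N1 is drawn single on both sides.

Two conventions for these notes. Energies are given in electronic energy at B3LYP-D3(BJ)/def2-SVP in the gas phase and a barrier is counted from the complex of the two partners, unless something else is named. Also, by bond order is meant the Wiberg bond order in the IAO basis, by charge the IAO charge.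

What do the gaps C8-C2 and C6-C4 look like at a point on the climb? The point at 24% of the stretch of the path in which the bonds change has an electronic energy at B3LYP-D3(BJ)/def2-SVP in the gas phase of 13.3 kcal/mol above the complex of the two partners, with 2.52 Å for C8-C2 (bond order 0.17), 2.52 Å for C6-C4 (0.17). Where does the transition state lie? The transition state is reached at 27% of the stretch of the path in which the bonds change. How high is that barrier? The calculation gives a 13.4 kcal/mol barrier in electronic energy above the complex of the two partners at B3LYP-D3(BJ)/def2-SVP in the gas phase, with a 15.1 kcal/mol barrier in electronic energy above the complex of the two partners at ωB97M-V/def2-TZVP//B3LYP-D3(BJ)/def2-SVP in the gas phase beside it. Is the transition state early or late? Early or late is judged here by the bond orders: on average the two forming bonds have come 19% of their way at the transition state (early under 40%, late over 60%), which makes it early; the place on the way, in per cent of the stretch, is a second measure. Along the path the bonds change in one stage.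

Now back to C8-C2 and C6-C4, at the next point worth keeping. The point at 50% of the stretch of the path in which the bonds change has an electronic energy at B3LYP-D3(BJ)/def2-SVP in the gas phase of 4.8 kcal/mol above the complex of the two partners, with 2.27 Å for C8-C2 (bond order 0.48), 2.12 Å for C6-C4 (0.54). From the point at 50% of that stretch the energy has 88.3 kcal/mol yet to fall to the minimum at the product end of the path. The calculation puts the step at a -83.5 kcal/mol reaction energy in electronic energy between the minima at the two ends of the path at B3LYP-D3(BJ)/def2-SVP in the gas phase.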